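`C[C:8]1=[C:9](c2cccc(Cl)c2)[CH2:7][N:3]=[N:4][CH2:5]1`

Let us draw the ring on the board and read it before we think about anything else. The reactant has a six-membered ring with four carbons and two nitrogens. Going round it we meet C5, N4, N3, C7, C9 and C8, and then C5 again. N3 and N4 are joined by a double bond, and so are C8 and C9. C5 and C7 are plain methylene carbons, each bonded to one nitrogen, and neither carries a substituent. The groups sit one atom further along. C9, next to C7, carries an aryl ring with a chlorine on it, and C8, next to C5, carries a methyl group.

Here is the step we want to think through: `C[C:8]1=[C:9](c2cccc(Cl)c2)[CH2:7][N:3]=[N:4][CH2:5]1>>C[C:8]([C:9](c1cccc(Cl)c1)=[CH2:7])=[CH2:5].[N:3]#[N:4]`.

The step drawn here, read from left to right, is a retro-Diels-Alder loss of dinitrogen from a 3,6-dihydropyridazine to a diene.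

Let us read across the arrow. C7-N3 breaks and C5-N4 breaks. C7-C9 rises to a double bond, C8-C5 rises to a double bond, N4-N3 rises to a triple bond, and C9-C8 drops to a single bond. On the right we have two separate molecules: dinitrogen and an open-chain diene with methylene ends at C5 and C7. The methyl group stays on C8 and the aryl ring stays on C9.

What would one say from the structures alone? The forecaster reasoned that a conjugated diene and the very stable dinitrogen molecule should make the step strongly downhill. It reasoned that the transition state should therefore come early, with the ring still recognisably intact. The forecaster guessed a number for the barrier from two things: the six-electron reorganisation being allowed, and help from the methyl and aryl groups in building the diene. The forecaster reasoned that C7-N3 should change before C5-N4. Breaking C7-N3 would start the C7-C9 double bond right beside the aryl ring, while breaking C5-N4 would gain only the help of the methyl group. The forecaster expected one transition state and no intermediate, so that the path would run in one stage.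

Now we walk the path, and for that we need our conventions on the board. Barriers are counted from the minimum at the reactant end of the path; unless something else is named they are given in electronic energy, in the gas phase, at B3LYP-D3(BJ)/def2-SVP. Bond orders are Wiberg bond orders in the IAO basis and charges are IAO charges.

Where does the highest point of the path come? The transition state comes at 29% of the stretch of the path in which the bonds change. We stop there and look at the two carbon-nitrogen bonds, the ones that have to go. 29% into the stretch of the path in which the bonds change, the electronic energy at B3LYP-D3(BJ)/def2-SVP in the gas phase stands at 11.7 kcal/mol above the minimum at the reactant end of the path; C7-N3 is 1.80 Å long (bond order 0.60), C5-N4 is 1.90 Å long (0.55).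

How high is that climb, then? The climb comes out as a barrier of 11.7 kcal/mol in electronic energy above the minimum at the reactant end of the path at B3LYP-D3(BJ)/def2-SVP in the gas phase. Beside it stands a barrier of 14.7 kcal/mol in electronic energy above the minimum at the reactant end of the path at ωB97M-V/def2-TZVP//B3LYP-D3(BJ)/def2-SVP in the gas phase. The blind forecast of 27.0 kcal/mol for the barrier in electronic energy above the minimum at the reactant end of the path at B3LYP-D3(BJ)/def2-SVP in the gas phase was 15.3 kcal/mol too high.

Now to the position of the saddle point on the path. The blind forecast that the transition state would be early does not hold: judged by how far the bond changes have come, the transition state is central.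

Do the two carbon-nitrogen bonds change together or one after the other? We can mark on the board where each one passes the middle of its change. C7-N3 reaches half of its change at 37% of the stretch of the path in which the bonds change, and C5-N4 reaches half of its change at 34% of that stretch. As for the sequence, the blind forecast that C7-N3 would change before C5-N4 along the path stays open: the calculation does not settle it.

What about the shape of the whole path? The forecast that the path would run in one stage holds: along the path the bonds change in one stage.

We go on over the top and ask again what the two carbon-nitrogen bonds look like. 96% into the stretch of the path in which the bonds change, the electronic energy at B3LYP-D3(BJ)/def2-SVP in the gas phase stands at 17.9 kcal/mol below the minimum at the reactant end of the path; C7-N3 is 2.49 Å long (bond order 0.06), C5-N4 is 2.52 Å long (0.06). The point at 96% of that stretch is not the path's end: its energy stands 12.4 kcal/mol above the minimum at the product end of the path. The whole step has a reaction energy of -30.3 kcal/mol in electronic energy between the minima at the two ends of the path at B3LYP-D3(BJ)/def2-SVP in the gas phase. With the geometries unchanged, a better level, ωB97M-V/def2-TZVP, gives this step a reaction energy of -35.4 kcal/mol.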